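Let us begin with what the forecaster had in front of it: the drawn structures, the bonds that change, and the question asked. It had no energy and no distance from the calculation. We put the same drawing on our board, with the atoms labelled: `CO[C:1]1=[C:5](c2ccccn2)[CH2:8][C:2](=O)[O:4][CH2:3]1>>CO[C:1]([C:5](c1ccccn1)=[CH2:8])=[CH2:3].O=[C:2]=[O:4]`. As drawn, from left to right, this step is a retro-hetero-Diels-Alder loss of carbon dioxide from a 3,6-dihydro-2-pyranone to a diene.

Let us walk round the ring on the left. It has six atoms: C1, C5, C8, C2, O4 and C3. The methoxy group is on C1, the pyridyl ring is on C5, and a drawn double bond joins C1 and C5. C8 and C3 are both methylene carbons, and C2 carries the carbonyl oxygen and is joined to O4.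

Now the right-hand side. The methoxy group and the pyridyl ring are still on C1 and C5. C8 and C3 are now methylene ends, and C2 and O4 have left as part of carbon dioxide. Two bonds break, C8-C2 and C3-O4. They lie on either side of O4-C2, and that pair of atoms departs. The four carbons C3, C1, C5 and C8 stay joined in a chain, and that chain is the diene. In the drawing C5-C1 drops to a single bond, C8-C5 and C1-C3 each rise to a double bond, and O4-C2 rises to a double bond.

That is all the forecaster could read off. The forecaster reasoned that two sigma bonds had to break. It reasoned that the stabilisation of the product diene would be modest. The forecaster concluded that this balance should fix the height of the barrier. It reasoned that releasing a very stable small molecule and gaining conjugation should make the step moderately exothermic. The forecaster concluded that the transition state should then stand central. It pictured both partial bonds stretched well beyond their equilibrium lengths and not yet severed. It expected C8-C2 to be the longer of the two.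

Now we turn to the calculation, and we need its convention before any energy: unless something else is named, an energy here is an electronic energy at ωB97M-V/def2-TZVP on geometries from B3LYP-D3(BJ)/def2-SVP in the gas phase, and a barrier is counted from the reactant at its lowest located minimum.

How high is the climb? The calculation gives a barrier of 47.4 kcal/mol in electronic energy above the reactant at its lowest located minimum at ωB97M-V/def2-TZVP//B3LYP-D3(BJ)/def2-SVP in the gas phase. The blind forecast of 37.0 kcal/mol for the barrier in electronic energy above the reactant at its lowest located minimum at ωB97M-V/def2-TZVP//B3LYP-D3(BJ)/def2-SVP in the gas phase came out 10.4 kcal/mol too low.

For the two sides of the drawn step we write down a reaction energy of -1.3 kcal/mol in electronic energy between the separate, relaxed molecules of the two sides at ωB97M-V/def2-TZVP//B3LYP-D3(BJ)/def2-SVP in the gas phase.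

Next come the two breaking bonds, one at a time. For the carbon-carbon bond, the optimised structures have a C8-C2 distance of 1.51 Å at the reactant end of the path and a C8-C2 distance of 1.71 Å at the transition state. The forecast of 2.35 Å for C8-C2 came out 0.64 Å too long.

We move across the ring to the carbon-oxygen bond, where the path has a C3-O4 distance of 1.42 Å at the reactant end of the path and a C3-O4 distance of 2.21 Å at the transition state. The forecast of 2.10 Å for C3-O4 came out 0.11 Å too short, which counts as a hit. The guess that C8-C2 would be longer than C3-O4 at the transition state does not hold.

Lengths are one measure, and electrons are another, so we fix the terms: charges are IAO charges and bond orders are Wiberg bond orders in the IAO basis, at B3LYP-D3(BJ)/def2-SVP. What do the two atoms of that carbon-oxygen bond carry? On the oxygen we note O4 with a charge of -0.34 e at the reactant end of the path and O4 with a charge of -0.44 e at the transition state. On the carbon we note C3 with a charge of -0.07 e at the reactant end of the path and C3 with a charge of -0.18 e at the transition state.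

Now the bond orders at the saddle point. The bond order of C8-C2 at the transition state, 0.67, is larger than that of C3-O4, 0.27. Along the four-carbon chain the calculation has C8-C5 with a bond order of 1.23 at the transition state, C1-C3 with a bond order of 1.46 and C5-C1 with a bond order of 1.29. In the departing pair we write O4-C2 with a bond order of 1.48.

How far has each breaking bond come? C8-C2 stands at 31% of its change in bond order, and C3-O4 stands at 71% of its change in bond order. C3-O4 is further along than C8-C2 at the transition state. On average the two breaking bonds stand at 51% of their change in bond order at the transition state, with a synchronicity of 0.60 at the transition state. The path runs in one stage. The blind forecast that the transition state would be central holds: the saddle point is central.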